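`CCCC[C@](O)(Cn1cncn1)[C:1](c1ccc(Cl)cc1Cl)=[O:7].[FeH2:8]<-1<-2(<-[P:4](C(C)C)(C(C)C)CC[NH:6]1CC[P:5]2(C(C)C)C(C)C)<-[C-]#[O+]`

Hydrides H8a and H8b sit directly on iron Fe8 in this step, whose partner is a ketone with its carbonyl at C1-O7: `CCCC[C@](O)(Cn1cncn1)[C:1](c1ccc(Cl)cc1Cl)=[O:7].[FeH2:8]<-1<-2(<-[P:4](C(C)C)(C(C)C)CC[NH:6]1CC[P:5]2(C(C)C)C(C)C)<-[C-]#[O+]>>CCCC[C@](O)(Cn1cncn1)[C@@H:1](c1ccc(Cl)cc1Cl)[O-:7].[FeH+:8]<-1<-2(<-[P:4](CC[NH:6]2CC[P:5]1(C(C)C)C(C)C)(C(C)C)C(C)C)<-[C-]#[O+]`. At the start Fe8 holds carbon monoxide and an amine pincer with two diisopropylphosphino arms. The partner ketone carries at C1 a dichlorophenyl ring and a fully substituted carbon bearing a hydroxyl group, a butyl chain and a triazolylmethyl group. As drawn, the step is a hydride transfer from iron to a carbonyl carbon, which gives an ion pair. As drawn, C1-H8b forms while Fe8-H8b breaks. Behind energies and coordinates stands OrbMol v2 (a neural network potential). The two molecules form a single complex at the start. Only this one step of the cycle was calculated. All three points were calculated with paired spins, as a singlet.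

The forecaster was given the structures, the type of step, the method and a remark on the start, but no number. The forecaster judged that the hydrides H8a and H8b, lying opposite each other on Fe8, each weakened the other's bond strongly, which left H8b unusually ready to leave. It reasoned that the carbon monoxide opposite the amine took some electron density, while the phosphino arms and the remaining hydride H8a kept the metal rich and the push strong. It also judged the ketone a good acceptor, with C1 carrying an electron-poor dichlorophenyl ring and a neighbouring carbon whose hydroxyl group withdrew electrons, and with the ortho chlorine turning the ring out of conjugation, although that chlorine and the fully substituted neighbour crowded the approach to C1. It recalled that charge separation costs a great deal in the gas phase, but it expected H6, the nearby hydroxyl group and the cationic iron fragment to hold the growing negative charge on O7, and it allowed that some of these contacts might already exist in the starting minimum, which limited the gain. It therefore expected a modest barrier, above that of an unhindered ketone, owing to the crowding and the charge separation. It placed the saddle point roughly central, perhaps slightly early with a strong hydride donor, though it noted that forming an ion pair tends to push it later.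

The calculation followed the same step. OrbMol v2 was fitted to ωB97M-V/def2-TZVPD; a small network taught at this level on like steps corrected the electronic energies. Electronic energies contain no zero-point energy, while a hydrogen moves in this step. Values are gas-phase electronic energy, counted from the first minimum. Along this profile the complex makes a climb of 6.1 kcal/mol to the saddle point. The start is one located arrangement of the partners, in one conformer, which need not be the lowest. On the barrier the forecaster gave 11.0 kcal/mol, which is 4.9 kcal/mol too high. End minus start comes to -0.8 kcal/mol, and the two count as level. No bond lengths are given for the start and the end, as too few were checked.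

The moving hydride H8b comes first among the distances. C1-H8b comes to 1.72 Å at the top, and the guess of 1.55 Å for C1-H8b at the saddle turned out 0.17 Å too short. At the top Fe8-H8b stands at 1.69 Å, and the forecast of 1.67 Å for Fe8-H8b in the transition state ended up 0.02 Å too short. The ketone oxygen and the pincer proton come next. At the top O7···H6 comes to 1.78 Å, and N6-H6 is 1.03 Å at the top. O7-C1 is 1.24 Å at the top. Other contacts on the metal follow. Fe8-H8a is 1.53 Å at the top. At the top Fe8-P5 is 2.22 Å, and at the top Fe8-P4 stands at 2.22 Å. Two remarks close the account. At the end H8b still bridges to Fe8, though no bond is drawn. H6 stays on N6, and at the end it holds O7 in an ion pair, and its own move was not followed.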